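Here is the drawing on the board: `Br[C:2](/[CH:6]=[CH:9]/CCC[CH:5]=[CH2:8])=[CH2:1]>>Br[C:2]1=[CH:6][C@@H:9]2CCC[C@H:5]2[CH2:8][CH2:1]1`. The forecaster thought at once of a diene made of C1, C2, C6 and C9 and of a tethered alkene between C5 and C8. The step drawn here, read from left to right, is an intramolecular Diels-Alder reaction. Let us read the board slowly. The bromine is on C2, and three methylene carbons link C9 to C5. Two bonds form, C9-C5 and C1-C8. The product `BrC1=C[C@@H]2CCC[C@H]2CC1` has a five-membered ring fused to a six-membered ring, and the bromine stands on an alkene carbon of the six-membered ring.

Before we touch a number, we follow the forecaster through the geometry and the barrier. The forecaster reasoned that the short tether would hold C9 and C5 near one another once the chain folds into its reactive shape. It concluded that C9-C5 should be the more developed of the two new bonds at the transition state. It reasoned that C1-C8 closes the larger ring and must reach across from the bromine-bearing end of the diene, so that bond should be noticeably longer.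

The forecaster judged the bromine a weakly withdrawing group that would activate neither partner strongly. The forecaster argued that the alkene carries no activating group, so the barrier should resemble that of an unactivated reaction of this kind. It expected the tether to lower that barrier a little through preorganization. It expected folding the tether and leaving the extended reactant minimum to raise the barrier again. The forecaster inferred a definite figure for the barrier from this balance. The forecaster pictured both bonds partly made and the new ring loosely closed, so the transition state should be central.

With that on the board, we turn to the calculation and agree on our terms: here the level is ωB97M-V/def2-TZVP//B3LYP-D3(BJ)/def2-SVP in the gas phase, energies are told in electronic energy and a barrier is measured from the minimum at the reactant end of the path, save where something else is named. For the climb to the saddle point, the calculation arrives at a barrier that comes to 24.5 kcal/mol above the minimum at the reactant end of the path, in electronic energy at ωB97M-V/def2-TZVP//B3LYP-D3(BJ)/def2-SVP in the gas phase. The blind forecast of 26.0 kcal/mol for the barrier in electronic energy above the minimum at the reactant end of the path at ωB97M-V/def2-TZVP//B3LYP-D3(BJ)/def2-SVP in the gas phase lies 1.5 kcal/mol over the calculated value and counts as a hit. Past the saddle point, the path ends with a reaction energy of -40.2 kcal/mol between the minima at the two ends of the path, in electronic energy at ωB97M-V/def2-TZVP//B3LYP-D3(BJ)/def2-SVP in the gas phase.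

Now we draw the saddle point itself. The ring fusion there is trans. We take C9-C5 on its own, and the optimised structure has a C9-C5 distance of 2.23 Å at the transition state. The forecast of 2.15 Å for C9-C5 is 0.08 Å shorter than the calculated value and counts as a hit. Next we look at the bond between the chain ends, where the saddle point shows a C1-C8 distance of 2.24 Å. The forecast of 2.40 Å for C1-C8 is 0.16 Å longer than the calculated value. Side by side, C9-C5 at the transition state, 2.23 Å, and C1-C8, 2.24 Å, are about the same. For scale, the product end of the path holds a C9-C5 distance of 1.53 Å at the product end of the path and a C1-C8 distance of 1.54 Å.

To say how far each bond has come, we need one more convention: bond orders are Wiberg bond orders in the IAO basis and charges are IAO charges, at B3LYP-D3(BJ)/def2-SVP. The two new bonds stand with C9-C5 with a bond order of 0.34 at the transition state and C1-C8 with a bond order of 0.38. Along the conjugated unit we read C6-C2 with a bond order of 1.35, C9-C6 with a bond order of 1.49 and C2-C1 with a bond order of 1.50. On the alkene side stands C5-C8 with a bond order of 1.52. At the two carbons of the outer new bond, the calculation has a charge of -0.30 e on C1 at the reactant end of the path and a charge of -0.30 e on C8. At the saddle point those carbons carry a charge of -0.27 e on C1 at the transition state and a charge of -0.28 e on C8.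

Let us write the progress of the new bonds beside each other. C9-C5 stands at 34% of its change in bond order, and C1-C8 stands at 38% of its change in bond order. C1-C8 and C9-C5 are about equally far along at the transition state. The two forming bonds have made 36% of their change in bond order on average at the transition state. We also note a synchronicity of 0.94 at the transition state. The path has a single stage. Where, then, does the saddle point sit along the path? The blind forecast that the transition state would be central does not hold: this is an early transition state.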